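On the board we have `Br/[CH:9]=[CH:7]/[CH:8]=[CH2:3].CC(C)[CH:5]=[O:1]>>CC(C)[C@@H:5]1[C@@H:9](Br)[CH:7]=[CH:8][CH2:3][O:1]1`. Of the atoms that join the new ring, is it the carbonyl carbon of the aldehyde whose charge turns more negative than any other on the way to the transition state?

As drawn, a bromine-bearing butadiene meets an aldehyde with an isopropyl group. Two bonds form, C9-C5 and C3-O1, and a six-membered ring with one oxygen atom closes. To name the two molecules, partner A is `[CH2:3]=[CH:8]/[CH:7]=[CH:9]/Br`, which bears C3, C7, C8 and C9, and partner B is `CC(C)[CH:5]=[O:1]`, which bears O1 and C5. For the carbon chain and the carbonyl group at the start, where the path begins, the two partners lie side by side in one complex.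

Reactant end of the path, transition state, product end: in that order, the labelled atoms' IAO charges, at B3LYP-D3(BJ)/def2-SVP, in e: C9 -0.20, -0.22, -0.12; C7 -0.14, -0.09, -0.15; C8 -0.13, -0.17, -0.15; C3 -0.28, -0.11, -0.04; C5 0.28, 0.16, 0.10; O1 -0.39, -0.43, -0.39. C5 is the carbonyl carbon, with the isopropyl group on one side and O1 on the other, and among the labelled atoms C5 has become more negative by 0.12 e on the way to the transition state, more than any other. C3 is the terminal methylene carbon of the butadiene chain, at the end opposite the bromine, and on the way to the transition state C3 has become more positive by 0.17 e: the largest such shift among the labelled atoms. For the bromine-bearing chain taken whole, we see that partner A as a whole bears a net charge of +0.15 e at the transition state: it has given up that much negative charge to the other partner.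

Once more in the order reactant end of the path, transition state, product end, the bonds that change have these Wiberg orders (IAO basis, at B3LYP-D3(BJ)/def2-SVP): C9-C5 0.01, 0.43, 0.98; C3-O1 0.01, 0.39, 0.97; C7-C8 1.09, 1.43, 1.89; C9-C7 1.84, 1.41, 1.04; C8-C3 1.90, 1.43, 1.02; C5-O1 1.90, 1.44, 0.94. The transition state has a single imaginary frequency of 551i cm-1; of the stretching of the two forming bonds in that mode C9-C5 makes up the largest share, 54%. Added up over the changing bonds that end at one atom, the Wiberg orders at the reactant end of the path, at the transition state and at the product end come to: C5 (C9-C5 and C5-O1): 1.91, 1.87, 1.92, the same within 0.10 at all three; C3 (C3-O1 and C8-C3): 1.91, 1.82, 1.99, at the transition state neither lowest nor highest by as much as 0.10. For the closing of this oxygen-containing ring through the exo transition state, with six reacting atoms in its ring, the calculation gives a barrier in electronic energy above the separated molecules at ωB97M-V/def2-TZVP//B3LYP-D3(BJ)/def2-SVP in the gas phase that comes to 27.5 kcal/mol.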